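We start with the reactant side as drawn, in `C/[CH:4]=[N:6]/C[NH:7][CH:8]=O>>C[CH:4]([N:6]1C[NH:7]1)[CH:8]=O`. On the left we have an open chain: an ethylidene imine whose nitrogen carries a methylene group, and that methylene leads on to a formamide nitrogen with its formyl group. On the right the two nitrogens and the methylene make a three-membered ring, and the formyl group sits on carbon. Two bonds form, C8-C4 and N7-N6, and one bond breaks, N7-C8.

The IAO charges on the labelled atoms, at B3LYP-D3(BJ)/def2-SVP, in e, each at the reactant end of the path, at the transition state and at the product end: C8 0.31, 0.27, 0.26; N7 -0.33, -0.31, -0.36; N6 -0.30, -0.18, -0.21; C4 0.07, -0.07, -0.04.

C4 is the imine carbon, the one that bears the methyl group at the chain's end, and on the way to the transition state C4 has become more negative by 0.14 e: the largest such shift among the labelled atoms. N6 is its doubly bonded neighbour, the imine nitrogen attached to the methylene, and the largest shift toward positive charge among the labelled atoms on the way to the transition state is N6's: 0.12 e. Most of the shift in charge on the labelled atoms is done by the transition state.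

Once more in the order reactant end of the path, transition state, product end, the bonds that change have these Wiberg orders (IAO basis, at B3LYP-D3(BJ)/def2-SVP): C8-C4 0.00, 0.69, 0.95; N7-N6 0.03, 0.56, 0.96; N7-C8 1.23, 0.62, 0.02; C4-N6 1.92, 1.17, 0.98.

C8 is the formyl carbon, drawn on the amide nitrogen N7 on the left and on the former imine carbon on the right; in the calculation, of the bonds that form or break, C8-C4, which forms, has come furthest at the transition state, 73% of its change in bond order, and N7-C8, which breaks, least, 51%. We keep in view that the reacting atoms form a ring of four atoms at the transition state, with the formyl group passing across from nitrogen to carbon while the two nitrogens join.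

Reactant end of the path, transition state, product end: in that order, the sum of the Wiberg orders of the changing bonds that end at one atom: C4 (C8-C4 and C4-N6): 1.92, 1.86, 1.93, all three within 0.10 of each other; N6 (N7-N6 and C4-N6): 1.95, 1.73, 1.94, the transition state's the lowest of the three.

For this migration of the formyl group with closure of the diaziridine ring, the computed path shows a 96.3 kcal/mol barrier in electronic energy above the minimum at the reactant end of the path at ωB97M-V/def2-TZVP//B3LYP-D3(BJ)/def2-SVP in the gas phase.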